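I read the drawing before I read any energy. The reaction is `COc1cccc([S@@:8](=[O:9])[S:1][CH3:3])c1>>COc1cccc([S:8][OH:9])c1.[S:1]=[CH2:3]`. On the left, S8 sits on a benzene ring that also carries a methoxy group, meta to S8. S8 holds O9 through a double bond and is joined to S1, and S1 carries a methyl group. H3 is one of the hydrogens of that methyl group, on C3. On the right, O9 holds the former H3 and S8 stays on the ring, while S1 and C3 leave as a small separate molecule.

Reading across the arrow, H3-O9 forms, H3-C3 breaks and S1-S8 breaks. C3-S1 rises to a double bond, and S8-O9 drops to a single bond.

As drawn, from left to right, this step is a syn elimination of a thiosulfinate over five centres, giving a thiocarbonyl compound and a sulfenic acid.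

Before I plan around a step like this, I want plain answers to a few questions. How high is the barrier, and what does the reaction energy come to? What happens to those figures when the same structures are handed to other levels?

The saddle point and the minima on both sides were optimised at B3LYP-D3(BJ)/def2-SVP, and each other level here is a single point on those structures. The level here is B3LYP-D3(BJ)/def2-SVP in the gas phase and the kind of energy electronic energy, save where another is named; a barrier is measured from the reactant at its lowest located minimum. For the level of the optimisation, the calculation gives a barrier of 18.3 kcal/mol above the reactant at its lowest located minimum, in electronic energy at B3LYP-D3(BJ)/def2-SVP in the gas phase. Alongside that barrier stands a 21.4 kcal/mol reaction energy between the separate, relaxed molecules of the two sides, in electronic energy at B3LYP-D3(BJ)/def2-SVP in the gas phase.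

Next comes B3LYP/def2-SVP, which keeps the same basis set. This single point yields a barrier of 17.4 kcal/mol above the reactant at its lowest located minimum, in electronic energy at B3LYP/def2-SVP//B3LYP-D3(BJ)/def2-SVP in the gas phase. For the two sides of the reaction it yields a 14.4 kcal/mol reaction energy between the separate, relaxed molecules of the two sides, in electronic energy at B3LYP/def2-SVP//B3LYP-D3(BJ)/def2-SVP in the gas phase. In electronic energy in the gas phase, the change from B3LYP-D3(BJ)/def2-SVP to B3LYP/def2-SVP//B3LYP-D3(BJ)/def2-SVP moves the barrier, counted from the reactant at its lowest located minimum, by 0.9 kcal/mol, which counts as about the same.

Then I turn to ωB97X-D/def2-TZVP, a change of both functional and basis set. Here the computed result is a barrier of 30.4 kcal/mol above the reactant at its lowest located minimum, in electronic energy at ωB97X-D/def2-TZVP//B3LYP-D3(BJ)/def2-SVP in the gas phase. The two sides of the reaction now stand at a 27.7 kcal/mol reaction energy between the separate, relaxed molecules of the two sides, in electronic energy at ωB97X-D/def2-TZVP//B3LYP-D3(BJ)/def2-SVP in the gas phase. In electronic energy in the gas phase, the change from B3LYP-D3(BJ)/def2-SVP to ωB97X-D/def2-TZVP//B3LYP-D3(BJ)/def2-SVP raises the barrier, counted from the reactant at its lowest located minimum, by 12.1 kcal/mol.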